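What could the forecaster see, and what was hidden from it? It had the drawn structures, the list of bonds that change, and the shape asked about, a boat. It had no energy, no length and no bond order. The reactant is `CN(C)[c:5]1ccc[c:3]([O:6][CH2:8][CH:9]=[CH2:10])[cH:7]1`, an allyl ether of a benzene ring that also carries a dimethylamino group on C5. The product is `CN(C)[C:5]1=CC=C[C:3](=[O:6])[C@@H:7]1[CH2:10][CH:9]=[CH2:8]`. Reading one against the other, O6-C8 breaks and C7-C10 forms, and the allyl group ends up on the ring carbon that lies between C3 and C5. C3-O6 rises to a double bond, and so does C8-C9, while C9-C10 drops to a single bond. Six of the labelled atoms, C3, O6, C8, C9, C10 and C7, make up the ring at the transition state; C5 stands outside it.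

From this the forecaster reasoned toward a barrier. It thought that the boat would cost something beyond the chair arrangement of the same shift, and it expected the barrier to lie that amount above its estimate for the chair. The forecaster argued that the amino group on C5 should push electron density toward C7, and that the product should be stabilised by the same group. It expected the step to cost energy all the same, so the transition state should lean toward the product side. The forecaster judged that the amino group and a breaking bond running in front would pull it back, so its guess was central. For the geometry it pictured O6-C8 as stretched beyond an ordinary single bond, and it expected C7-C10 to be still long.

What has to be known to begin with? How far apart the atoms of the two bonds stand at the saddle point. For scale, the ether bond starts as O6-C8 measuring 1.42 Å at the reactant end of the path. The optimised structure has O6-C8 measuring 2.11 Å at the transition state. On this bond, the forecast of 2.00 Å for O6-C8 came out 0.11 Å too short, which counts as a hit. The other bond ends as C7-C10 measuring 1.57 Å at the product end of the path, and the saddle point shows C7-C10 measuring 2.27 Å at the transition state. The forecast of 2.30 Å for C7-C10 came out 0.03 Å too long, which counts as a hit.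

Lengths alone do not tell how much bonding is left, and for that a convention is needed: the charges are IAO charges and the bond orders are of Wiberg's kind, in the IAO basis, at B3LYP-D3(BJ)/def2-SVP. The calculation finds an O6-C8 bond order of 0.30 at the transition state and a C7-C10 bond order of 0.34. How far along is each? O6-C8 has covered 68% of the way to its product bond order, and C7-C10 has covered 36% of the way to its product bond order. Averaged, the two forming and breaking bonds have made 52% of their change in bond order on average. Where then does the saddle point lie between the two ends? The blind forecast that the transition state would be central holds: the transition state is central.

What remains is the height, and a height needs its terms: the level is ωB97M-V/def2-TZVP//B3LYP-D3(BJ)/def2-SVP in the gas phase and the energies are given in electronic energy, unless something else is named; a barrier is counted from the reactant at its lowest located minimum. How much does the answer hang on the functional? With the geometry's own method one obtains a barrier of 36.2 kcal/mol in electronic energy above the reactant at its lowest located minimum at B3LYP-D3(BJ)/def2-SVP in the gas phase. A second check returns a barrier of 40.7 kcal/mol in electronic energy above the reactant at its lowest located minimum at ωB97X-D/6-311+G(d,p)//B3LYP-D3(BJ)/def2-SVP in the gas phase. The energy of the step itself is a reaction energy in electronic energy between the separate, relaxed molecules of the two sides at ωB97M-V/def2-TZVP//B3LYP-D3(BJ)/def2-SVP in the gas phase that comes to 4.4 kcal/mol. The value against which the estimate is set is a barrier of 42.8 kcal/mol in electronic energy above the reactant at its lowest located minimum at ωB97M-V/def2-TZVP//B3LYP-D3(BJ)/def2-SVP in the gas phase. As to the height, the blind forecast of 35.0 kcal/mol for the barrier in electronic energy above the reactant at its lowest located minimum at ωB97M-V/def2-TZVP//B3LYP-D3(BJ)/def2-SVP in the gas phase came out 7.8 kcal/mol too low.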